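What can be read off the drawings before any number is asked for? The first molecule, `C/[CH:2]=[C:1](\N)[CH3:4]`, has a double bond C1-C2. C1 bears an amino group and the methyl carbon C4, from which H4 will leave; C2 bears a methyl group and one hydrogen. The second molecule, `N[N:7]=[CH2:5]`, has a double bond C5-N7, with C5 a methylene end and N7 carrying an amino group. The product is `C[CH:2]([CH2:5][NH:7]N)[C:1](N)=[CH2:4]`. Two bonds form, C2-C5 and H4-N7, and one bond, C4-H4, breaks. C1-C2 drops to a single bond, C4-C1 rises to a double bond, and C5-N7 drops to a single bond. The reacting atoms make up a ring of six atoms at the transition state.

What would one expect from this alone? The forecaster reasoned that the amino group on C1 makes C2 a strongly nucleophilic carbon, so that the carbon-carbon bond should come before the hydrogen transfer. It reasoned that N7 would take up H4 only once negative charge had built on it. The forecaster pictured a path in two stages, with the hydrogen shift expected in a second stage beyond the saddle point. It judged that the transition state would be central, since the carbon-carbon bond should be partly made there while the hydrogen should still sit near C4. For the barrier the forecaster thought that the nucleophilic carbon and the polar partner should ease the cost, and that the methyl group on C2 should add a small penalty.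

Now the checks, one at a time. Two conventions must be fixed beforehand. On the energies, barriers are counted from the complex of the two partners; unless something else is named they are given in electronic energy, in the gas phase, at B3LYP-D3(BJ)/def2-SVP. On the bonds, by bond order is meant the Wiberg bond order in the IAO basis.

Where do the three changing bonds stand near the reactant end of the path? In the calculation, at 24% of the stretch of the path in which the bonds change the electronic energy at B3LYP-D3(BJ)/def2-SVP in the gas phase is 19.3 kcal/mol above the complex of the two partners, with C2-C5 at 2.24 Å (bond order 0.18), H4-N7 at 1.96 Å (0.06), C4-H4 at 1.11 Å (0.87).

What has to be known next is where the top of the path lies. On the computed path, the transition state lies at 63% of the stretch of the path in which the bonds change. Regarding that location, the blind forecast that the transition state would be central holds: judged by how far the bond changes have come, the transition state is central.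

How high is that top? The path's own level yields a barrier in electronic energy above the complex of the two partners at B3LYP-D3(BJ)/def2-SVP in the gas phase that comes to 31.5 kcal/mol. A single-point energy on the same geometry gives a barrier in electronic energy above the complex of the two partners at ωB97M-V/def2-TZVP//B3LYP-D3(BJ)/def2-SVP in the gas phase that comes to 35.5 kcal/mol. The blind forecast of 24.0 kcal/mol for the barrier in electronic energy above the complex of the two partners at B3LYP-D3(BJ)/def2-SVP in the gas phase lies 7.5 kcal/mol under the calculated value.

Which bond is where on the product side of the top? The place to look is H4, between C4 and N7: at 76% of the stretch of the path in which the bonds change the electronic energy at B3LYP-D3(BJ)/def2-SVP in the gas phase is 19.9 kcal/mol above the complex of the two partners, with C2-C5 at 1.72 Å (bond order 0.83), H4-N7 at 1.16 Å (0.68), C4-H4 at 1.59 Å (0.22).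

Do the bonds change one by one? For the carbon-carbon bond, C2-C5 is half changed at 50% of the stretch of the path in which the bonds change. For the bond from H4 to nitrogen, H4-N7 is half changed at 69% of that stretch. As to the sequence, the blind forecast that C2-C5 would change before H4-N7 along the path holds: along the path H4-N7 lags behind C2-C5.

There remains the question of how many stages the path has. The forecast that the path would run in two stages does not hold: the path runs in one stage.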